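The ring of atoms in which the bonds change is the carbon ring of the reactant, drawn here with the two molecules it gives: `C[C:5]1(N)[CH2:4][C:3](O)(O)[CH2:1]1>>O[C:3](O)=[CH2:4].C[C:5](N)=[CH2:1]`. The steps classed with this one are steps that start from one molecule, taken from two public data sets and computed anew; they share one pattern of bonds with it: two carbon-carbon bonds break and two carbon-carbon single bonds become double bonds. The sorting looks at the changing bonds and at which of them share an atom, at nothing beyond in the molecule; the members hold up to 10 non-hydrogen atoms.

The reactant, `C[C:5]1(N)[CH2:4][C:3](O)(O)[CH2:1]1`, is a saturated four-membered carbon ring. C3 carries two hydroxyl groups, and C5 carries a methyl group and an amino group. C1 and C4 are the two methylene carbons of the ring, each bonded to both C3 and C5, while C3 and C5 share no bond. The reactant has four ring bonds as drawn, and the step touches all of them. Two of them break, C3-C1 and C5-C4, and each of these joins a substituted ring carbon to a methylene carbon. The other two, C3-C4 and C5-C1, each rise to a double bond. The product side is two open-chain molecules with one double bond each. In `[CH2:4]=[C:3](O)O` the new double bond joins C3, with its two hydroxyl groups, to the methylene end C4. In `[CH2:1]=[C:5](C)N`, an enamine, the new double bond joins C5, with its methyl and amino groups, to the methylene end C1.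

In this class one molecule passes through the saddle point; its barriers here are measured from the minimum at the reactant end of the path, at B3LYP-D3(BJ)/def2-SVP, gas phase, on that level's own geometries and harmonic frequencies. A barrier with zero-point energy is the electronic barrier plus the change in the energy that vibrations retain at absolute zero. -3.4 kcal/mol: that is the correction of this step, whose barrier is 65.8 kcal/mol in electronic energy and 62.4 kcal/mol with zero-point energy. -3.1 kcal/mol is the median correction over 63 of the class's steps, and -4.4 kcal/mol to -2.0 kcal/mol holds four in five of them; the step told here lies inside that range. Taking 3.1 kcal/mol off the electronic barrier of each of these steps gave the one with zero-point energy to within 1.3 kcal/mol in at least four cases in five: the margin to keep. Here: 62.7 kcal/mol with the median correction, 62.4 kcal/mol by the calculation: 0.3 kcal/mol apart, inside the margin. B3LYP-D3(BJ)/def2-SVP puts this step's electronic barrier too low: on the same geometries ωB97M-V/def2-TZVP gives 73.6 kcal/mol.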